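`O=[C:9]=[CH:7]F.FC[CH:3]=[O:1]>>O=[C:9]1[C@H:7](F)[C@H:3](CF)[O:1]1`

`O=[C:9]=[CH:7]Br.FC[CH:3]=[O:1]>>O=[C:9]1[C@H:7](Br)[C@H:3](CF)[O:1]1`

One class holds both reactions shown: taken from left to right as drawn, either one is a [2+2] cycloaddition of a ketene with a carbonyl compound to a beta-lactone.

One atom on C7 separates the two reactions: the fluoro member has fluorine there, the bromo member bromine. The left-hand side of each holds two molecules: a ketene, in which C7 is doubly bonded to C9 and C9 carries a terminal oxygen, and an aldehyde, in which C3 is doubly bonded to O1 and carries a fluoromethyl group. The right-hand side holds one molecule, a four-membered ring of O1, C3, C7 and C9 with a carbonyl oxygen on C9. The bonds C7-C3 and C9-O1 are new on the right-hand side. C7-C9 drops to a single bond, and C3-O1 drops to a single bond. The changed atom stands directly on C7 on both sides, and C7 is one of the atoms whose bonds change; in the ring, C7 is bonded to C3 and C9.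

Gas phase and electronic energy are common to the four reaction energies; the structures of reactants and products were optimised once, at B3LYP-D3(BJ)/def2-SVP, and both levels use them; which member has the lower, that is the more negative, reaction energy is said only for differences above 1.0 kcal/mol; either member's reaction energy is a difference between the separate, relaxed molecules of the two sides: right-hand side less left-hand side.

At B3LYP/def2-SVP the reaction energy of the fluoro member is -41.9 kcal/mol and that of the bromo member -31.8 kcal/mol, so that the fluoro member lies 10.1 kcal/mol lower.

The fluoro member's reaction energy at B3LYP-D3(BJ)/def2-SVP amounts to -45.8 kcal/mol, the bromo member's to -36.8 kcal/mol: a difference of 9.0 kcal/mol, and the fluoro member lies lower.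

The bromo member's reaction energy less the fluoro member's equals the energy of an exchange on paper, in which the bromo member's reaction runs forwards and the fluoro member's backwards.

Putting B3LYP-D3(BJ)/def2-SVP in place of B3LYP/def2-SVP shifts the fluoro member's reaction energy by -3.9 kcal/mol and the bromo member's by -5.0 kcal/mol; with its sign, the difference is +10.1 kcal/mol before and +9.0 kcal/mol after the change, 1.1 kcal/mol apart.

For this class the count runs over 461 pairs, which draw on 357 reactions: 0.9 kcal/mol is the median size of a difference's change, 5.4 kcal/mol that of a reaction energy's shift; in eight pairs out of ten the change is 1.5 kcal/mol or less; of 396 pairs with a lower member at B3LYP/def2-SVP, that member is still the lower at B3LYP-D3(BJ)/def2-SVP in 379, the other one in none, and the call is too close in 17; this pair is one of the pairs counted for the class.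

If a further pair from the class is to be judged, no correction is applied: the difference at B3LYP/def2-SVP is taken over at B3LYP-D3(BJ)/def2-SVP, and eight times out of ten that misses by 1.5 kcal/mol or less; the lower member stays the lower in 379 of 396 pairs that can be ranked; for a single reaction energy the median shift is 5.4 kcal/mol: at least twice a difference's 0.9 kcal/mol; the 1.5 kcal/mol reflects how the differences scatter, not how accurate either level is.

Carried over unchanged, this pair's difference would be off by 1.1 kcal/mol, within the 1.5 kcal/mol allowed; and the fluoro member keeps the lower reaction energy from B3LYP/def2-SVP to B3LYP-D3(BJ)/def2-SVP.

How often such an estimate holds was counted on some computed cases of the class; for further cases it may hold less often.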